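What does "the barrier" of this ring opening mean, and how high is it?

Start with the drawing: `O=[C:4]1[CH:2]=[C:5](C(F)(F)F)[C@@H:8]1Cl>>O=[C:4]=[CH:2]/[C:5](C(F)(F)F)=[CH:8]/Cl`. C8 carries the chlorine and stands between C4, the carbonyl carbon, and C5. C5 carries the trifluoromethyl group and is doubly bonded to C2. The four carbons C4, C2, C5 and C8 form a four-membered ring, and on the right that ring is gone. The C4-C8 bond breaks, C4-C2 rises to a double bond, C5-C8 rises to a double bond, and C2-C5 drops to a single bond.

As drawn, from left to right, this step is an electrocyclic ring opening of a cyclobutenone to a vinylketene.

The forecaster reasoned that opening the ring would release energy. It thought the loss of the C4-C8 bond and the new ketene would offset that release. It argued that the chlorine on C8 would lower the barrier and that the trifluoromethyl group would cancel that benefit in the product. It expected a barrier set by one outward chlorine donor, and it expected the reaction energy to lie on the uphill side, since it judged the ketene an uncomfortable resting state.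

To fix terms, barriers are counted from the reactant at its lowest located minimum; unless something else is named they are given in electronic energy, in the gas phase, at ωB97M-V/def2-TZVP//B3LYP-D3(BJ)/def2-SVP. Now for the height itself: the calculation gives a barrier of 25.8 kcal/mol in electronic energy above the reactant at its lowest located minimum at ωB97M-V/def2-TZVP//B3LYP-D3(BJ)/def2-SVP in the gas phase. The blind forecast of 28.0 kcal/mol for the barrier in electronic energy above the reactant at its lowest located minimum at ωB97M-V/def2-TZVP//B3LYP-D3(BJ)/def2-SVP in the gas phase was 2.2 kcal/mol too high.

Next, take the kinds of energy in turn. Zero-point energy brings a barrier of 24.1 kcal/mol in electronic energy with zero-point energy above the reactant at its lowest located minimum at ωB97M-V/def2-TZVP//B3LYP-D3(BJ)/def2-SVP in the gas phase. Enthalpy stands at a barrier of 24.1 kcal/mol in enthalpy above the reactant at its lowest located minimum at ωB97M-V/def2-TZVP//B3LYP-D3(BJ)/def2-SVP in the gas phase. The harmonic free energy comes to a barrier of 24.2 kcal/mol in free energy (harmonic, 1 atm) above the reactant at its lowest located minimum at ωB97M-V/def2-TZVP//B3LYP-D3(BJ)/def2-SVP in the gas phase. Going from electronic energy to free energy (harmonic, 1 atm) at B3LYP-D3(BJ)/def2-SVP in the gas phase lowers the barrier, counted from the reactant at its lowest located minimum, by 1.6 kcal/mol. With low modes after Grimme, the free energy comes to a barrier of 24.1 kcal/mol in free energy (low modes after Grimme, 1 atm) above the reactant at its lowest located minimum at ωB97M-V/def2-TZVP//B3LYP-D3(BJ)/def2-SVP in the gas phase.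

The standard state of a free energy is the reference concentration of each dissolved species, the convention under which that free energy is quoted. On that footing the harmonic treatment gives a barrier of 24.2 kcal/mol in free energy (harmonic, 1 M) above the reactant at its lowest located minimum at ωB97M-V/def2-TZVP//B3LYP-D3(BJ)/def2-SVP in the gas phase. The Grimme treatment there gives a barrier of 24.1 kcal/mol in free energy (low modes after Grimme, 1 M) above the reactant at its lowest located minimum at ωB97M-V/def2-TZVP//B3LYP-D3(BJ)/def2-SVP in the gas phase.

Where does the count begin? The minimum at the reactant end of the path is a starting point of its own, and from it the calculation has a barrier of 25.8 kcal/mol in electronic energy above the minimum at the reactant end of the path at ωB97M-V/def2-TZVP//B3LYP-D3(BJ)/def2-SVP in the gas phase.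

That leaves where the step leads. The path has a -1.1 kcal/mol reaction energy in electronic energy between the minima at the two ends of the path at ωB97M-V/def2-TZVP//B3LYP-D3(BJ)/def2-SVP in the gas phase. Its two ends also show a -3.7 kcal/mol reaction energy in electronic energy between the minima at the two ends of the path at B3LYP-D3(BJ)/def2-SVP in the gas phase. The two molecules give a -2.0 kcal/mol reaction energy in electronic energy between the separate, relaxed molecules of the two sides at ωB97M-V/def2-TZVP//B3LYP-D3(BJ)/def2-SVP in the gas phase. The blind forecast of 3.0 kcal/mol for the reaction energy in electronic energy between the separate, relaxed molecules of the two sides at ωB97M-V/def2-TZVP//B3LYP-D3(BJ)/def2-SVP in the gas phase was 5.0 kcal/mol too high.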